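`CCOC(=O)N1C[C:6](=[O+:4][O-:1])C1`

Two methylene groups flank C6, the reacting carbon, and O4 stands on it by a double bond, with O1 as the terminal atom bonded to O4: `CCOC(=O)N1C[C:6](=[O+:4][O-:1])C1>>CCOC(=O)N1C[C:6]2(C1)[O:4][O:1]2`. The step drawn here, read from left to right, is a closure of a carbonyl oxide to a dioxirane. The reactant is built on a four-membered ring of one nitrogen and three carbons. An ethoxycarbonyl group stands on that nitrogen, which makes the nitrogen part of a carbamate. The ring nitrogen lies across the ring from C6 and has no bond to it. As drawn, O4 carries a formal positive charge and O1 a formal negative charge. The product holds two rings that share one atom: the four-membered ring of the reactant and a three-membered ring of one carbon and two oxygens. The shared atom is C6, bonded on the product side to the two ring methylene carbons, O4 and O1. The new bond is C6-O1, and it closes the small ring. C6-O4 drops to a single bond. No bond is gone from the drawing. Both oxygens carry no formal charge on the product side. Both sides hold the same atoms, so reactant and product are isomers. By reaction energy is meant the difference between the reactant and the product, each at its lowest located minimum; the two levels differ in how the energy is computed, not in the structures: the geometries are those of B3LYP-D3(BJ)/def2-SVP; the energies are electronic, in the gas phase. For this step the calculation gives a reaction energy of -24.9 kcal/mol at B3LYP-D3(BJ)/def2-SVP and of -28.5 kcal/mol at ωB97M-V/def2-TZVP: the reaction energy shifts by -3.6 kcal/mol. In this class, with 32 steps counted, the shift has its median at -4.6 kcal/mol; -5.9 kcal/mol to -3.8 kcal/mol holds eight of ten; this step, one of those counted, lies over that span. For a further step in this class, its reaction energy at B3LYP-D3(BJ)/def2-SVP less 4.6 kcal/mol stands for the one at ωB97M-V/def2-TZVP, with a margin of 1.3 kcal/mol, that span's farthest reach from its median; what the margin covers is the shift's spread among the counted steps, not the error of either level. On this step: -24.9 kcal/mol less 4.6 kcal/mol gives -29.5 kcal/mol; the value computed at ωB97M-V/def2-TZVP is -28.5 kcal/mol; the two values lie 1.0 kcal/mol apart, inside the margin; if the 4.6 kcal/mol is left out, the gap comes to 3.6 kcal/mol; since the margin is the span's longer side, a step beyond the end nearer the median can still lie inside it.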